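In `CC(=O)/[CH:1]=[CH:7]\[CH:3]=[CH:9]/[CH:5]=[CH2:4]>>CC(=O)[C@H:1]1[CH2:4][CH:5]=[CH:9][CH:3]=[CH:7]1`, the bond to be made is C4-C1, and the double bonds to be reduced to single bonds are C7-C1, C9-C3 and C4-C5. As drawn, from left to right, this step is a 6 pi electrocyclic ring closure.

The reactant is an open chain of six carbons, which run in the order C1, C7, C3, C9, C5, C4, with three carbon-carbon double bonds alternating with two carbon-carbon single bonds. At one end stands C1, which carries one hydrogen and an acetyl group. At the other end stands C4, a methylene end with two hydrogens and no substituent. The inner carbons C7, C3, C9 and C5 each carry one hydrogen. The acetyl group is the one substituent on the chain, and its carbonyl carbon is bonded directly to C1, so the carbon-oxygen double bond stands next to the double bond between C1 and C7. As drawn, the double bond between C3 and C9 is cis, with C7 and C5 on the same side of it. The double bond between C1 and C7 is cis as well, with the acetyl group and C3 on the same side.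

The two ends of the chain join, so a ring closes. C4-C1 forms. C7-C1, C9-C3 and C4-C5 each drop to a single bond, while C3-C7 and C5-C9 each rise to a double bond. No connection between atoms is severed and no atom leaves, so reactant and product are isomers.

The product is a six-membered carbocycle with the ring atoms in the order C1, C4, C5, C9, C3, C7, and it holds two carbon-carbon double bonds joined through the single bond C9-C3. C1 is now a ring carbon bearing a hydrogen, the acetyl group, C4 and C7, and it is drawn with a defined configuration. C4 is a ring methylene between C1 and C5. The acetyl group stays on C1 in the product, next to the new double bond C3-C7 by way of C7, and its own bonds stand outside the list of those that change.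

Counted from the minimum at the reactant end of the path, the energies are electronic, at B3LYP-D3(BJ)/def2-SVP in the gas phase; how far a bond has come is measured by the share made of its change in Wiberg bond order from end to end of the path. The step has a barrier of 18.3 kcal/mol and a reaction energy of -24.7 kcal/mol. At the saddle point C4-C1 measures 2.34 Å (bond order 0.36). There the forming bond has come 35% of its way; in its class, 174 steps computed alike, the median is 40% and eight of ten lie between 37% and 41%: this step lies under the lower end of that span. Halved at the median of their reaction energies, -22.7 kcal/mol, these steps show a median of 41% at the saddle points of the more downhill half and of 39% in the other half: in this class the two halves do not part clearly; this step is of the more downhill half. Beside two other classes computed alike, from the most downhill on, each with its median reaction energy and the median of how far the bonds have come at its saddle points: 166 steps of the kind an intramolecular Diels-Alder reaction: -36.3 kcal/mol, 35%; this step's own class, 174 steps: -22.7 kcal/mol, 40%; 42 steps of the kind a Chugaev elimination: +2.6 kcal/mol, 45%.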